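The bonds to be made and broken carry their atom labels in the reaction as drawn: `c1coc(-[c:8]2nc[cH:9][n:1][n:7]2)n1.Clc1cccc([C:4]#[CH:6])c1>>Clc1cccc(-[c:4]2[c:8](-c3ncco3)nc[cH:9][cH:6]2)c1.[N:7]#[N:1]`. As drawn, from left to right, this step is a Diels-Alder reaction of a triazine or pyridazine with an alkyne in which dinitrogen leaves in the same kinetic step. From the saddle point the path followed at this level leads down to the aromatic ring and dinitrogen and passes the bicyclic adduct's geometry without stopping at a minimum.

Which bonds change as drawn? C9-C6 and C8-C4 form, and C9-N1 and N7-C8 break.

What is the first molecule? It is a triazine: a six-membered ring of three carbons and three nitrogens, with N1 and N7 adjacent. C8 lies between N7 and an unlabelled ring nitrogen. It bears an oxazole ring, joined through the carbon that stands between the oxygen and the nitrogen of that ring. C9 lies between N1 and an unlabelled ring carbon, and it bears one hydrogen.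

What is the second molecule? It is a terminal alkyne, and C6-C4 is its triple bond. C6 bears one hydrogen. C4 bears a phenyl ring with a chlorine meta to the alkyne.

What is new in the product? A pyridine ring is new: six-membered, with C9-C6 and C8-C4 as new bonds, and with the unlabelled nitrogen as its one ring nitrogen. C8 now bears the oxazole ring, C4 bears the chlorophenyl ring, and C9 and C6 each bear one hydrogen. N1 and N7 form dinitrogen, joined by a triple bond.

Harmonic frequencies, geometries and energies all come from B3LYP-D3(BJ)/def2-SVP, gas phase; both barriers are heights above the separated molecules; throughout this class two molecules meet at the saddle point. The zero-point energy is the vibrational energy left at absolute zero; the saddle point's share less the starting point's is added to the electronic barrier. This step has an electronic barrier of 13.4 kcal/mol; with zero-point energy it stands at 13.9 kcal/mol: a correction of +0.5 kcal/mol. Over 296 counted steps of the class: a median correction of +0.8 kcal/mol, +0.5 kcal/mol to +1.1 kcal/mol for four in five; this step's correction lies at the lower end of that range. Adding 0.8 kcal/mol to the electronic barrier of each of these steps gave the one with zero-point energy to within 0.3 kcal/mol in at least four cases in five: the margin to keep. Here: 13.4 kcal/mol plus 0.8 kcal/mol makes 14.2 kcal/mol, against 13.9 kcal/mol computed: 0.3 kcal/mol apart, inside the margin. This step's electronic barrier is better taken from ωB97M-V/def2-TZVP, which on the same geometries gives 21.8 kcal/mol.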